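Notes to self on a pair of ring closures. What the drawings show comes before anything else. The hydrogen member is `C/[C:5](N)=[CH:3]\[CH:1]=[CH:7]/N>>C[C@:5]1(N)[C@@H:7](N)[CH:1]=[CH:3]1`, the hydroxy member is `C/[C:5](N)=[C:3](O)\[CH:1]=[CH:7]/N>>C[C:5]1(N)[C:3](O)=[CH:1][CH:7]1N`. In both reactants the four reacting carbons make a chain, C5 to C3 to C1 to C7. C5 carries a methyl group and an amino group, C7 carries an amino group and a hydrogen. C5-C7 forms and gives a four-membered carbon ring in the product. C5-C3 drops to a single bond, C3-C1 rises to a double bond, and C7-C1 drops to a single bond. At the transition state the reacting atoms form a ring of four atoms.

The one change sits on C3: a hydrogen in one member, a hydroxy group in the other. C3 itself is not an end of the new bond. It is the direct neighbour of C5, which is one.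

Before any numbers, the blind forecast. The forecaster reasoned that the oxygen lone pair of the hydroxy group feeds the same pi system as the two amino groups. It thought that a contact between the hydroxy hydrogen and the nearby nitrogen on C5 would add to this, and that both effects would stabilise the reactant. The forecaster pictured C5 twisting toward C7 at the transition state, so that the hydroxy group would have a smaller pi system to conjugate with and the contact to nitrogen would weaken. It thought the electronic push of a group on an inner carbon would not make up for this. The forecaster expected the hydrogen member to have the lower barrier, and it expected the gap to be small because the rearranging should be mainly at C5 and C7.

Convention for the energies: barriers are counted from the reactant as the data set optimised it on its own; unless something else is named they are given in electronic energy, in the gas phase, at B3LYP-D3/TZVP. The energies are the RGD1 data set's own, at B3LYP-D3/TZVP; the set assigned each saddle point to its reaction with a trained classifier and reports no path followed from any of them at a DFT level; bond orders and charges are ours, at B3LYP-D3(BJ)/def2-SVP on the data set's geometries.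

Which member comes out where: the blind forecast that the hydrogen member would have the lower barrier does not hold: the barrier in electronic energy at B3LYP-D3/TZVP in the gas phase (above the reactant as the data set optimised it on its own) for the hydrogen member, 50.7 kcal/mol, is higher than that for the hydroxy member, 49.3 kcal/mol. Stated as a difference, the barrier in electronic energy at B3LYP-D3/TZVP in the gas phase (above the reactant as the data set optimised it on its own) of the hydroxy member lies 1.4 kcal/mol below that of the hydrogen member. The blind forecast of 1.5 kcal/mol for the gap by which the hydrogen member would lie below the other, both barriers taken in electronic energy at B3LYP-D3/TZVP in the gas phase (above the reactant as the data set optimised it on its own), came out 2.9 kcal/mol too large.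

Now the two saddle points side by side. The group stands next to C5. The bond to ask about is C5-C7, and the optimised geometries say that C5-C7 at the transition state of the hydrogen member, 2.22 Å, and that bond at the transition state of the hydroxy member, 2.25 Å, are about the same. On the position of the saddle point between the two sides: the transition state is central in both members.

Then the product side of each step, where the computed energies say that the reaction energy in electronic energy at B3LYP-D3/TZVP in the gas phase (between the molecules of the two sides, each as the data set optimised it on its own) for the hydroxy member, 22.3 kcal/mol, is lower than that for the hydrogen member, 24.1 kcal/mol.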